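A: Start with `C[C:9](=[C:3]=O)/[N:4]=[N:1]/[C-:7]=[NH2+]`. C9 carries a methyl group and is doubly bonded to C3, which is itself doubly bonded to oxygen. C9 is also singly bonded to N4, and N4 is doubly bonded to N1.

B: And N1 is joined to C7, which is drawn with a negative formal charge and a double bond to a positively charged nitrogen bearing two hydrogens. So the chain runs C3, C9, N4, N1, C7.

A: Five atoms, with C3 and C7 at the two ends. The product is `C[C:9]1=[N:4][N:1]=[C:7](N)[C:3]1=O`. In it C3 and C7 are bonded to each other, so a ring of five atoms closes. C3-C7 forms, and it is the only new bond in the drawing.

B: What happens inside the chain as drawn?

A: C3-C9 drops to a single bond. C9-N4 rises to a double bond. N1-N4 drops to a single bond. N1-C7 rises to a double bond. The formal charges are gone in the product, where C7 carries an amino group and C3 keeps its oxygen as a ring carbonyl group.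

B: Then the open questions. Where on the path does the transition state lie? How high is the barrier? How long is C3-C7 at points along the way, and where does the energy stand there?

A: Conventions come in here. For energies, unless something else is named, an energy here is an electronic energy at B3LYP-D3(BJ)/def2-SVP in the gas phase, and a barrier is counted from the minimum at the reactant end of the path. For the bonding, charges are IAO charges and bond orders are Wiberg bond orders in the IAO basis.

B: Take the position of the transition state.

A: The calculation finds that the transition state comes at 9% of the stretch of the path in which the bonds change. By its own criterion, judged by how far the bond changes have come, the transition state is early.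

B: And the height?

A: The calculation gives a 2.0 kcal/mol barrier in electronic energy above the minimum at the reactant end of the path at B3LYP-D3(BJ)/def2-SVP in the gas phase. On the same geometries it gives a -1.5 kcal/mol barrier in electronic energy above the minimum at the reactant end of the path at ωB97M-V/def2-TZVP//B3LYP-D3(BJ)/def2-SVP in the gas phase.

B: Is there any intermediate stop between the chain and the ring?

A: According to the calculation, the path has a single stage.

B: Now walk along it. I want the distance between the two chain ends near the middle of the stretch, with the bond order and the energy there.

A: As to the midpoint of the new bond, C3-C7 reaches half of its change at 46% of the stretch of the path in which the bonds change. Close to that place the calculation has a point: 49% into the stretch of the path in which the bonds change, the electronic energy at B3LYP-D3(BJ)/def2-SVP in the gas phase stands at -9.3 kcal/mol above the minimum at the reactant end of the path; C3-C7 is 2.10 Å long (bond order 0.51).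

B: Next, look at the same pair of atoms close to the product end. How long is the ring-closing bond there, and where does the energy stand?

A: In the calculation, 98% into that stretch the energy stands at -38.5 kcal/mol; C3-C7 is 1.62 Å long (bond order 0.86).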